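`COC(=O)[C:3]1=[CH:7][C@H:5]2[C@@H](C(N)=O)C[C@@H:2]1[O:4][C:6]2=O`

I start with what is drawn. C3 carries the ester group and is double-bonded to C7. C5 stands next to C7 and next to the ring carbon with the amide group. C2 stands next to C3 and carries O4. C6 is a carbonyl carbon, joined to O4 and to C5. So O4 and C6 make up a lactone bridge across the carbocycle, which has six ring atoms.

Here is the step: `COC(=O)[C:3]1=[CH:7][C@H:5]2[C@@H](C(N)=O)C[C@@H:2]1[O:4][C:6]2=O>>COC(=O)[C:3]1=[CH:2]C[C@H](C(N)=O)[CH:5]=[CH:7]1.O=[C:6]=[O:4]`. The step drawn here, read from left to right, is a retro-Diels-Alder loss of carbon dioxide from the bicyclic adduct of a 2-pyrone and an alkene.

I commit to the bookkeeping. C5-C6 breaks. C2-O4 breaks. C3-C2 rises to a double bond. C5-C7 rises to a double bond. O4-C6 rises to a double bond. C7-C3 drops to a single bond.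

Now the expectations from the structures. The forecaster reasoned that nothing would need to migrate and that no new sigma bond would form. It concluded that the step should cross one transition state in a single stage. The forecaster argued that stretching C2-O4 would put positive character on an allylic carbon and negative character on the oxygen. It reasoned that the carbonyl at C6 would stabilise that oxygen. The forecaster judged a carbon-carbon bond to be stiffer and less polarisable, so C2-O4 should run ahead of C5-C6. It reasoned that the stability of carbon dioxide would pull the transition state toward the reactant side. The forecaster thought that the partial breaking of two bonds would keep it near the middle. The forecaster expected new conjugation with the ester group to lower the cost somewhat, but was mistaken to count it as new: the ester is already conjugated with the C7-C3 double bond in the reactant.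

Now I walk the path. The level is B3LYP-D3(BJ)/def2-SVP in the gas phase and the energies are given in electronic energy, unless something else is named; a barrier is counted from the minimum at the reactant end of the path. By bond order is meant the Wiberg bond order in the IAO basis, by charge the IAO charge.

The two bonds to watch are C5-C6 and C2-O4. 3% into the stretch of the path in which the bonds change, the electronic energy at B3LYP-D3(BJ)/def2-SVP in the gas phase stands at 8.1 kcal/mol above the minimum at the reactant end of the path; C5-C6 is 1.54 Å long (bond order 0.90), C2-O4 is 1.61 Å long (0.81).

How many stages does the path run in? The blind forecast that the path would run in one stage holds: the path runs in one stage.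

Which of the two bonds moves first? The forecast that C2-O4 would change before C5-C6 along the path holds: along the path C2-O4 changes before C5-C6. C2-O4 reaches half of its change at 39% of the stretch of the path in which the bonds change. C5-C6 reaches half of its change at 58% of that stretch.

Where does the transition state lie? The transition state comes at 52% of that stretch. The blind forecast that the transition state would be central holds: judged by how far the bond changes have come at the transition state, 55% on average (under 40% early, over 60% late), the transition state is central; the per cent of the stretch says where it lies on the way, which is another measure. At the transition state, C2-O4 is further along than C5-C6.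

I look again at C5-C6 and C2-O4. 51% into the stretch of the path in which the bonds change, the electronic energy at B3LYP-D3(BJ)/def2-SVP in the gas phase stands at 30.1 kcal/mol above the minimum at the reactant end of the path; C5-C6 is 1.80 Å long (bond order 0.58), C2-O4 is 2.16 Å long (0.29). The point at 51% of that stretch is not the path's end: its energy stands 38.5 kcal/mol above the minimum at the product end of the path. The calculation gives a reaction energy of -8.4 kcal/mol in electronic energy between the minima at the two ends of the path at B3LYP-D3(BJ)/def2-SVP in the gas phase.

How high is the climb? It comes out as a barrier in electronic energy above the minimum at the reactant end of the path at ωB97M-V/def2-TZVP//B3LYP-D3(BJ)/def2-SVP in the gas phase that comes to 36.8 kcal/mol. Beside it stands a barrier in electronic energy above the minimum at the reactant end of the path at B3LYP-D3(BJ)/def2-SVP in the gas phase that comes to 30.1 kcal/mol. The blind forecast of 31.0 kcal/mol for the barrier in electronic energy above the minimum at the reactant end of the path at B3LYP-D3(BJ)/def2-SVP in the gas phase came out 0.9 kcal/mol too high, which counts as a hit.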